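How far along its path does the saddle point of the step `C[Si](C)(C)O[CH2:8][C:7][O:4]C>>C[Si](C)(C)O/[CH:8]=[CH:7]\[O:4]C` lie, how does that go with the reaction energy, and where does this step stand among others of its class?

H8-C7 forms. H8-C8 breaks. C8-C7 rises to a double bond. The step drawn here, read from left to right, is a 1,2-shift of hydrogen in a singlet carbene.

The reactant is a carbene with a silyl ether on the neighbouring carbon. C7 is the carbene carbon: as drawn it has two neighbours, C8 and O4, and it carries no hydrogen. O4 belongs to a methoxy group, so the carbene carbon bears an oxygen directly. C8 is a methylene carbon. It holds two hydrogens, H8 and another, and it also holds the oxygen of a trimethylsilyloxy group, whose silicon bears three methyl groups. Read along the chain, the heavy atoms run from the methyl carbon to O4, C7, C8, the silyl oxygen and silicon.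

The atom that moves is H8. It starts on C8 and ends on C7, its neighbouring carbon, so the shift runs across the carbon-carbon bond of the reactant. The unnamed hydrogen stays on C8, the trimethylsilyloxy group stays on C8, and the methoxy group stays on C7. The reacting atoms are therefore H8, C8 and C7, with an oxygen substituent on each of the two carbons.

The product is an enol ether with an oxygen on both ends of its double bond. C7 now has three neighbours: C8, O4 and the former H8. C8 also has three: C7, the silyl oxygen and the hydrogen that stayed. Each carbon of the double bond thus carries one hydrogen and one oxygen. As drawn, O4 and the silyl oxygen stand on the same side of the double bond, so the product is the cis isomer. Both structures are neutral as drawn, and the step is an isomerisation of one molecule.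

A bond's progress is the share made of its change in Wiberg bond order from end to end of the path; the energies, electronic, in the gas phase, at B3LYP-D3(BJ)/def2-SVP, count from the minimum at the reactant end of the path. The step has a barrier of 14.5 kcal/mol and a reaction energy of -50.1 kcal/mol. The saddle point has H8-C7 at 1.37 Å (bond order 0.40) and H8-C8 at 1.32 Å (bond order 0.48). There the two forming and breaking bonds have come 44% of their way on the mean; in its class, 74 steps computed alike, the median is 48% and eight of ten lie between 38% and 52%: this step lies inside that span. These steps split at their median reaction energy, -53.6 kcal/mol: the more downhill half has its saddle points at a median of 44%, the other half at 51%: in this class the bonds have come less far at the saddle points of the more downhill steps; this step is of the less downhill half. Beside two other classes computed alike, from the most downhill on, each with its median reaction energy and the median of how far the bonds have come at its saddle points: this step's own class, 74 steps: -53.6 kcal/mol, 48%; 55 steps of the kind a 4 pi electrocyclic ring closure of a pentadienyl cation: -19.9 kcal/mol, 29%; 70 steps of the kind a 1,5-electrocyclisation of a vinyldiazo compound to a 3H-pyrazole: -2.4 kcal/mol, 41%. On a next step of this step's class allow for 10 points to either side of the class's median: eight of ten or more of its steps lie within that; less far the more downhill that next step is. At the more reliable ωB97M-V/def2-TZVP the median reaction energy for the 1,5-electrocyclisation of a vinyldiazo compound to a 3H-pyrazole would be about -9 kcal/mol in place of -2.4 kcal/mol.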